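I start with what is drawn. The reactant is `C[NH:8][NH:7][CH:5](C)[N:1](C)C`. C5 carries a methyl group, a hydrogen, the dimethylamino nitrogen N1 and the hydrazine nitrogen N7. N7 is bonded on to N8. N8 carries a methyl group and the hydrogen H8. So the chain from H8 runs through N8, N7 and C5 to N1.

Now the products. One is `C/[N:8]=[NH+:7]/[CH-:5]C`, drawn with a positive formal charge on N7 and a negative one on C5. The other is `C[NH:1]C`, the amine that takes H8 along.

I list the changes. C5-N1 breaks. N8-H8 breaks. N1-H8 forms. The reacting atoms H8, N8, N7, C5 and N1 make a ring of five atoms at the transition state.

What would one expect from the structures alone? The forecaster reasoned that a small ring gives a bent and poorly aligned hydrogen transfer. It reasoned that the product is a high-energy species with separated charges, so the transition state should come late and look like the product. Both points should push the barrier up, the forecaster argued. The forecaster pictured the lone pair on N7 pushing toward C5 and expelling the dimethylamino group. The forecaster thought that the proton would hop only once N1 had left as a free basic dimethylamide anion. The path should then show two stages through one saddle, loosening of the carbon-nitrogen bond and then the proton shift. Within the proton shift, the forecaster assumed that the old bond to H8 would loosen before the new one built up.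

Now I walk the path. I fix my conventions: unless something else is named, an energy here is an electronic energy at B3LYP-D3(BJ)/def2-SVP in the gas phase, and a barrier is counted from the minimum at the reactant end of the path. Also, bond orders are Wiberg bond orders in the IAO basis and charges are IAO charges.

I begin near the reactant end and look at where H8 stands between its two nitrogens, and at the bond from C5 to the leaving group. There, at 2% of the stretch of the path in which the bonds change the electronic energy at B3LYP-D3(BJ)/def2-SVP in the gas phase is 7.5 kcal/mol above the minimum at the reactant end of the path, with N1-H8 at 1.94 Å (bond order 0.06), C5-N1 at 1.57 Å (0.92), N8-H8 at 1.02 Å (0.85).

Next I go to the top of the profile and look at the same three bonds again. In the computed path, at 50% of that stretch the energy is 45.8 kcal/mol, with N1-H8 at 1.14 Å (bond order 0.62), C5-N1 at 1.93 Å (0.48), N8-H8 at 1.54 Å (0.30).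

Where is the saddle on this stretch? The transition state lies at 50% of the stretch of the path in which the bonds change. On its position: the blind forecast that the transition state would be late holds: judged by how far the bond changes have come, the transition state is late.

How do the two bonds to H8 compare there? At the transition state, N1-H8 and N8-H8 are about equally far along. Turning to their sequence along the path, the blind forecast that N8-H8 would change before N1-H8 along the path does not hold: along the path N1-H8 and N8-H8 change together.

And the bond to the leaving group? At the transition state, C5-N1 is less advanced than N1-H8.

What about the overall shape of the path? The blind forecast that the path would run in two stages does not hold: along the path the bonds change in one stage.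

That leaves the height. The climb to the saddle comes out as a barrier of 45.8 kcal/mol in electronic energy above the minimum at the reactant end of the path at B3LYP-D3(BJ)/def2-SVP in the gas phase. On the same geometries the second method gives a barrier of 52.1 kcal/mol in electronic energy above the minimum at the reactant end of the path at ωB97M-V/def2-TZVP//B3LYP-D3(BJ)/def2-SVP in the gas phase. For the height, then: the blind forecast of 40.0 kcal/mol for the barrier in electronic energy above the minimum at the reactant end of the path at B3LYP-D3(BJ)/def2-SVP in the gas phase lies 5.8 kcal/mol under the calculated value.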